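`C1CCCC(C1)[NH:2][C:3]([C@H:6](c1cccnc1)[N:7]([C:9]([C:5]#CC)=[O:1])[CH2:4]c1ccccc1)=[O:8]`

Start at the link between the carbonyl carbon C9 and the nitrogen N7 in this molecule: `C1CCCC(C1)[NH:2][C:3]([C@H:6](c1cccnc1)[N:7]([C:9]([C:5]#CC)=[O:1])[CH2:4]c1ccccc1)=[O:8]`. The moving part is C9-N7. C9 also carries an alkyne arm through C5, while N7 holds a benzyl group through C4 and the branched carbon C6. C6 bears a pyridine ring and a secondary amide, whose nitrogen carries H2 and a cyclohexane ring. What happens here is a rotation around the bond from carbon to nitrogen in a tertiary amide. What do the numbers rest on? Behind energies and geometries stands OrbMol v2, a neural network potential.

The forecaster saw the drawing, the kind of step and a note on the starting form, and no number. It reasoned that C9-N7 had partial double-bond character, which kept the start planar, and that this was lost at the top as N7 pyramidalised and its lone pair turned away from the carbonyl, stretching the bond. The alkynyl group on C9 looked slim and linear, it judged, adding little clash and leaving the amide resonance about normal. N7 bore a benzyl group and the branched C6, and it took that crowding to strain the planar form, with twisting relieving part of it and lowering the barrier a little. Against this, it saw C6 on the side of O1, where H2 could reach back to O1 in a hydrogen-bonded ring, a real gas-phase stabilisation lost as the carbonyl turned away. H2 could partly make up for that, it thought, by touching the N7 lone pair at the top or by keeping a weakened contact with O1. It concluded that the hydrogen bond raised the barrier, the strain lowered it and the two roughly cancelled, and it committed to a figure on that basis.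

What did the calculation find for the groups on N7? C6 and C4 trade places: C6 is on the side of O1 before the turn, C4 after the turn. The torsion angle O1-C9-N7-C4 is about 165° before the turn, 82° at the saddle and about 0° after the turn. At the saddle point both groups on N7 lean toward O1, one on each face of the carbonyl plane. And the axis? C9-N7 stands at 1.42 Å at the saddle, against 1.36 Å before the turn and 1.37 Å after the turn. On the axis at the saddle point the forecaster offered 1.44 Å, which is 0.02 Å too long. Before the turn the angle sum at N7 is 359°, at the transition state about 360°, after the turn 360°. N7 stays nearly planar, so the forecaster's guess that it would pyramidalise at the top did not hold. What happens to the contact from H2? The distance H2···O1 is 1.9 Å before the turn, 2.0 Å at the saddle and 3.2 Å after the turn. C6-C3 turns as well on the way. At the transition state the torsion angle N7-C6-C3-O8 comes to 158°; it is about 130° before the turn and about -170° after the turn.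

What does the turn cost? Gas-phase electronic energy is meant, counted from the starting form, if nothing else is said. The turn has to cross a 17.3 kcal/mol barrier in electronic energy. The path started from a single initial conformer. The same crossing carries a barrier of 16.6 kcal/mol in free energy (298 K, one atmosphere, low modes treated after Grimme). For the barrier in electronic energy the guess came to 17.0 kcal/mol, 0.3 kcal/mol too low. Just one of the two ways over the top was computed. The end lies at 0.1 kcal/mol in electronic energy against the start, which counts as level. In free energy at 298 K, the end minus the start is -0.4 kcal/mol. OrbMol v2 mimics ωB97M-V with def2-TZVPD.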